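`CS[C:3](=[S:5])[O:1][c:8]1ccccc1C(C)=O>>CS[C:3]([S:5][c:8]1ccccc1C(C)=O)=[O:1]` and `COc1cccc[c:8]1[O:1][C:3](SC)=[S:5]>>COc1cccc[c:8]1[S:5][C:3](SC)=[O:1]`.

One class holds both reactions shown: taken from left to right as drawn, either one is a 1,3 shift of an aryl group from oxygen to sulfur in O-aryl thiono compounds.

The single change between the two structures is one substituent on the ring: an acetyl group in the acetyl member, a methoxy group in the methoxy member. On the left-hand side of each reaction stands a benzene ring whose carbon C8 is bonded to the oxygen O1. O1 is bonded to C3, which carries a double bond to the sulfur S5 and also a methylthio group. On the right-hand side of each reaction, C8 is bonded to S5, S5 is bonded to C3, and C3 carries a double bond to O1. The bond changes are the same in both members. The right-hand side has the new bond C8-S5, and C8-O1 is lost. O1-C3 rises to a double bond, and C3-S5 drops to a single bond. The changed group holds none of these four labelled atoms. In the acetyl member its carbonyl carbon is bonded to the ring carbon next to C8; in the methoxy member its oxygen is bonded to that same ring position. On both sides of each reaction the group stands there, next to C8, the one ring atom whose bonds change.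

The four reaction energies are electronic energies, computed for the gas phase; reactants and products keep the structures optimised at B3LYP-D3(BJ)/def2-SVP, at whichever level their energy is computed; a reaction energy is, for both members, the difference between the reactant and the product, each at its lowest located minimum, left-hand side subtracted from right-hand side; a difference of 1.0 kcal/mol or less is too close to call; above that, the lower reaction energy is the more negative or less positive one.

At M06-2X/def2-TZVP, -10.7 kcal/mol is computed as the reaction energy of the acetyl member, -13.7 kcal/mol as that of the methoxy member, so that the methoxy member lies 3.0 kcal/mol lower.

The acetyl member's reaction energy at ωB97M-V/def2-TZVP amounts to -11.9 kcal/mol, the methoxy member's to -15.3 kcal/mol, so that the methoxy member lies 3.4 kcal/mol lower.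

Run the methoxy member's reaction forwards and the acetyl member's backwards, on paper: the energy of that exchange is the methoxy member's reaction energy less the acetyl member's.

The acetyl member's reaction energy shifts by -1.2 kcal/mol between M06-2X/def2-TZVP and ωB97M-V/def2-TZVP; the methoxy member's shifts by -1.6 kcal/mol; that takes the difference from -3.0 kcal/mol to -3.4 kcal/mol: a change of 0.4 kcal/mol.

The count for this class covers 160 pairs built from 145 reactions: a reaction energy shifts by 1.3 kcal/mol in the median, a difference by 0.1 kcal/mol (sizes only); eight in ten differences change by 0.2 kcal/mol at most; of 52 pairs with a lower member at M06-2X/def2-TZVP, that member is still the lower at ωB97M-V/def2-TZVP in 50, the other one in none, and the call is too close in 2; the pairs counted for the class include this pair.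

For one more pair from the class, estimate the difference at ωB97M-V/def2-TZVP by the one at M06-2X/def2-TZVP; eight times out of ten the two lie within 0.2 kcal/mol; the lower member stays the lower in 50 of 52 pairs that can be ranked; a difference changes by 0.1 kcal/mol in the median, a reaction energy on its own shifts by 1.3 kcal/mol: at least twice as much; the accuracy of either level is not what these counts test.

For this pair the rule is off by 0.4 kcal/mol, a miss outside the 0.2 kcal/mol that covers eight pairs in ten; the ranking is the same both times: the methoxy member lies lower at M06-2X/def2-TZVP and at ωB97M-V/def2-TZVP.

How often such an estimate holds was counted on some computed cases of the class; for further cases it may hold less often.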